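`CC1(C)Cc2ncc(C#Cc3ccccc3)cc2[C:3](=[O:6])C1.[RuH:5]1<-2<-3<-4<-5<-6(<-[cH]7[c]2([cH]3[cH]6[c]5(C(C)C)[cH]47)C)<-[NH:4](CC[O]1)C`

The hydride H5 on Ru5 and the proton H4 on the amine nitrogen N4 are the groups to read first, and they answer your question about what meets this ketone. Here is the step: `CC1(C)Cc2ncc(C#Cc3ccccc3)cc2[C:3](=[O:6])C1.[RuH:5]1<-2<-3<-4<-5<-6(<-[cH]7[c]2([cH]3[cH]6[c]5(C(C)C)[cH]47)C)<-[NH:4](CC[O]1)C>>CC1(C)Cc2ncc(C#Cc3ccccc3)cc2[C@H:3]([OH:6])C1.[Ru:5]<-1<-2<-3<-4<-56([O]CC[N:4]6C)<-[c]6([cH]1[cH]2[c]5([cH]4[cH]63)C)C(C)C`. Both geometries and energies were taken from OrbMol v2, a neural network potential. Read the metal side next. At the start Ru5 holds cymene and an amino alkoxide. The nitrogen N4 also carries a methyl group, and a carbon chain links it to the oxygen on Ru5, giving a ring that contains the metal. The other partner is a ketone whose carbon C3 carries O6. That carbon belongs to a ring with a carbon bearing two methyl groups, fused to a nitrogen-containing aromatic ring with a phenyl alkyne on it. What happens here is the reduction of a carbonyl group by a ruthenium hydride and the amine bound beside it. As drawn, C3-H5 and O6-H4 form while Ru5-H5 and N4-H4 break.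

The drawing leaves some questions open. Do the partners stay together as one unit? The two molecules form a single complex at the start and at the end. How do they sit against each other? In the arrangement computed, the aromatic ring on C3 faces the ring ligand of Ru5. What can we say about the shape along the way? Bond lengths at the start and the end are left out, as too few were checked. How far has each hydrogen travelled at the saddle point? At the transition state the hydride lies nearer to carbon than to the metal but still bridges both, and the proton is on the move. Take the hydride first. C3-H5 reads 1.22 Å at the transition state, and Ru5-H5 is 1.95 Å in the transition state. Now take the proton. O6-H4 is 1.40 Å at the saddle, and N4-H4 stands at 1.13 Å in the transition structure. Then come the angles at the moving hydrogens. The angle Ru5-H5-C3 is 153° at the saddle point, and at the transition state the angle N4-H4-O6 comes to 171°. For the frame around them, O6-C3 stands at 1.33 Å at the saddle, and Ru5-N4 stands at 2.11 Å in the transition structure. Do both hydrogens cross in one stretch? A stop on the way, at an ion pair in which only the hydride has moved, is not ruled out by this method, and it would mean a second saddle point.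

Now the energies. OrbMol v2 was fitted to ωB97M-V/def2-TZVPD; a small network trained at that level on like steps corrected the electronic energies. Zero-point energy is missing from the electronic energies, while a hydrogen moves in this step. The zero is the first minimum, in gas-phase electronic energy. The step crosses a 13.1 kcal/mol barrier. Just one starting conformer and arrangement of the partners was followed. The end lies at 0.1 kcal/mol against the start, which counts as level.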